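Question: for the rearrangement `N[C:8](=[N+:6]=[N-:2])[CH:4](N)[NH2:7]>>N[C:8](/[N:6]=[N:2]\[NH2:7])=[CH:4]\N`, how does the computed barrier differ between the level of the geometries and the two other levels applied to them?

Answer. Start from the structures as drawn. In the reactant `N[C:8](=[N+:6]=[N-:2])[CH:4](N)[NH2:7]` the carbon C8 bears an amino group and the diazo unit, with N6 attached to C8 and carrying the formal positive charge, and N2 at the terminus carrying the formal negative charge. Next to C8 sits C4, a carbon with one hydrogen and two amino groups; one of these is N7. In the product `N[C:8](/[N:6]=[N:2]\[NH2:7])=[CH:4]\N` the amino nitrogen N7 is bonded to N2, and C4 keeps a single amino group and its hydrogen. Reading the two drawings side by side gives the changes. N7-N2 forms. N7-C4 breaks. C8-C4 rises to a double bond, and C8-N6 drops to a single bond. The formal charges on N6 and N2 are gone in the product, which is drawn as a neutral chain running from C4 through C8, N6 and N2 to N7. The amino group thus migrates from C4 to the end of the diazo unit in a single step.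

The saddle point and the minima on both sides of it were optimised at B3LYP-D3(BJ)/def2-SVP in the gas phase; each of the other levels is a single point on those geometries. Two things are open. What does going to each of the other levels do to the barrier? And how high is the barrier at each of the three levels?

A convention comes before any energy: what follows is electronic energy at B3LYP-D3(BJ)/def2-SVP in the gas phase wherever nothing else is named, with each barrier counted from the minimum at the reactant end of the path.

The shifts are taken one level after another. For the migration of N7, set against B3LYP-D3(BJ)/def2-SVP, M06-2X/def2-TZVP//B3LYP-D3(BJ)/def2-SVP raises the barrier, counted from the minimum at the reactant end of the path, by 4.0 kcal/mol, both in electronic energy in the gas phase. For the same saddle point, set against B3LYP-D3(BJ)/def2-SVP, ωB97M-V/def2-TZVP//B3LYP-D3(BJ)/def2-SVP raises the barrier, counted from the minimum at the reactant end of the path, by 2.0 kcal/mol, both in electronic energy in the gas phase.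

Now the barriers themselves, in the same order of levels: with the saddle point and the minima on both sides kept as optimised at B3LYP-D3(BJ)/def2-SVP, the barrier in electronic energy above the minimum at the reactant end of the path in the gas phase comes to 34.5 kcal/mol at B3LYP-D3(BJ)/def2-SVP, 38.5 kcal/mol at M06-2X/def2-TZVP and 36.5 kcal/mol at ωB97M-V/def2-TZVP.

The energy between reactant and product remains, again level by level. The calculation finds a reaction energy in electronic energy between the minima at the two ends of the path at B3LYP-D3(BJ)/def2-SVP in the gas phase that comes to 4.9 kcal/mol. Next comes a reaction energy in electronic energy between the minima at the two ends of the path at M06-2X/def2-TZVP//B3LYP-D3(BJ)/def2-SVP in the gas phase that comes to 7.7 kcal/mol. The third level yields a reaction energy in electronic energy between the minima at the two ends of the path at ωB97M-V/def2-TZVP//B3LYP-D3(BJ)/def2-SVP in the gas phase that comes to 7.2 kcal/mol.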